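Bonds to make and break, read off `C[O:6][CH:8](N)/[CH:9]=[CH:7]\C>>C[O:6][CH:7](C)/[CH:9]=[CH:8]/N`: C7-O6 is the one to make, C8-O6 the one to break. The steps classed with this one are steps that start from one molecule, taken from two public data sets and computed anew; they share one pattern of bonds with it: a carbon-oxygen bond forms, a carbon-oxygen bond breaks, a carbon-carbon single bond becomes a double bond and a carbon-carbon double bond becomes a single bond. The class takes in which changing bonds share an atom and leaves out all else in a structure; in size the members go up to 10 non-hydrogen atoms. The reactant is an open chain of four carbons, with a double bond between C9 and C7, drawn cis. C8, at one end of the chain, is a saturated carbon: it bears O6, an amino group, a hydrogen and C9. O6 carries a methyl group of its own and is joined to the chain through C8 alone. C9 bears one hydrogen and stands between C8 and C7. C7 bears one hydrogen and the methyl group that ends the chain. In the step the methoxy group passes from C8 to C7, C9-C7 drops to a single bond and C8-C9 rises to a double bond. At the saddle point O6, C7, C9 and C8 make up a ring of four atoms. The product is an open-chain isomer of the reactant, with the new double bond drawn trans: C7 is now a saturated carbon bearing O6, and C8 bears the amino group and a hydrogen on that double bond. Electronic energies in the gas phase, barriers from the minimum at the reactant end of the path; both levels on geometries from B3LYP-D3(BJ)/def2-SVP. Between B3LYP-D3(BJ)/def2-SVP and ωB97M-V/def2-TZVP this step's barrier moves by +5.8 kcal/mol: from 50.1 kcal/mol to 55.9 kcal/mol. That move has a median of +0.7 kcal/mol in its class (302 steps computed alike) and runs from -1.5 kcal/mol to +4.4 kcal/mol in eight of ten: this step lies over the upper end of that span. A median move of +0.7 kcal/mol is less than the scatter around it: the allowance counts for more than the median; for a next step computed alike expect the barrier at ωB97M-V/def2-TZVP within 3.7 kcal/mol of its barrier at B3LYP-D3(BJ)/def2-SVP plus the class's median: of the steps counted, eight of ten or more bear that out. Taken as it is, this step's barrier at B3LYP-D3(BJ)/def2-SVP misses the one at ωB97M-V/def2-TZVP by 5.8 kcal/mol; the sum with the median, 50.8 kcal/mol, is 5.1 kcal/mol off, outside the allowance. This step is itself among the 302 steps counted.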